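What happens when bromoketene meets this tert-butoxy aldehyde, and how far does the barrier of that step depend on the kind of calculation?

Let us begin with what sits on and next to the reacting atoms in the reaction as drawn: `O=[C:3]=[CH:6]Br.CC(C)(C)OC[CH:5]=[O:7]>>CC(C)(C)OC[C@@H:5]1[C@@H:6](Br)[C:3](=O)[O:7]1`. The step drawn here, read from left to right, is a [2+2] cycloaddition of a ketene with a carbonyl compound to a beta-lactone.

The ketene is `O=[C:3]=[CH:6]Br`. Its two carbons are joined by a double bond. C3 also carries a double bond to an oxygen atom and bears no substituent. C6 carries a bromine atom and a hydrogen atom. The carbonyl compound is `CC(C)(C)OC[CH:5]=[O:7]`, an aldehyde. Its carbonyl carbon C5 is double-bonded to O7 and carries a hydrogen atom and a methylene group. That methylene group links C5 to an ether oxygen, and the other side of this oxygen holds a tert-butyl group. The bromine therefore stands directly on a reacting carbon, and the ether oxygen stands two bonds away from C5.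

Two new bonds join the molecules. C6-C5 forms between the bromine-bearing carbon of the ketene and the aldehyde carbon, and C3-O7 forms between the central carbon of the ketene and the aldehyde oxygen. C6-C3 drops to a single bond, and C5-O7 drops to a single bond. The double bond from C3 to its outer oxygen stands on both sides of the arrow.

The product is `CC(C)(C)OC[C@@H:5]1[C@@H:6](Br)[C:3](=O)[O:7]1`. New in it is a four-membered ring of C3, C6, C5 and O7. C3 is now a ring carbonyl carbon, C6 bears the bromine and one hydrogen, and C5 bears the ether side chain and one hydrogen. C5 and C6 are stereocentres, with the configurations as drawn.

Barriers from the separated molecules, in electronic energy, in the gas phase, on geometries optimised at B3LYP-D3(BJ)/def2-SVP. From M06-2X/def2-TZVP to ωB97M-V/def2-TZVP this step's barrier goes from 19.9 kcal/mol to 18.9 kcal/mol: by -1.0 kcal/mol. The 357 steps of its class computed alike show -0.9 kcal/mol in the median for that change, eight of ten between -1.3 kcal/mol and 0.0 kcal/mol: this step lies inside that span. Add the class's median to a barrier at M06-2X/def2-TZVP: in eight of ten or more of these steps the sum lay within 0.9 kcal/mol of the barrier at ωB97M-V/def2-TZVP; on a next step of the class allow for as much. On this step itself 19.9 kcal/mol with the median added gives 19.0 kcal/mol, 0.1 kcal/mol from the 18.9 kcal/mol at ωB97M-V/def2-TZVP: within that allowance.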